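Take the six-membered lactone ring as drawn, `O=c1o[cH:3][c:8](-c2ccccc2)[cH:2][cH:5]1`, and you can read off a good deal. C3 sits next to the ring oxygen and next to C8, which carries the phenyl group. C5 sits next to the carbonyl carbon. Now look at the alkyne of one member, `OC[C:7]#[CH:6]`: the hydroxymethyl group stands on C7, and C6 carries a hydrogen. In the other member, `[CH:6]#[CH:7]`, a hydrogen stands on C7. What happens between the two molecules? The reaction as drawn is `O=c1o[cH:3][c:8](-c2ccccc2)[cH:2][cH:5]1.OC[C:7]#[CH:6]>>O=C1O[C@@H:3]2[C:8](c3ccccc3)=[CH:2][C@H:5]1[CH:6]=[C:7]2CO`. Two bonds form: C5-C6 and C3-C7. You can see that the group that varies sits directly on an atom that gains a bond.

What did a blind forecaster make of that group? The forecaster reasoned that the ring would be short of electrons and would need a partner with a high filled orbital. It reasoned that the alkyl carbon on C7 would donate weakly into the triple bond and would tighten the orbital match. It expected the pendant hydroxyl to reach toward an oxygen of the ring, and it argued that this contact should stabilize the transition structure. The forecaster judged that one small group on a linear alkyne would cost little. The forecaster concluded that the hydroxymethyl member should have the lower barrier, and it guessed a figure for the gap between the two.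

Energies are given in electronic energy at ωB97M-V/def2-TZVP//B3LYP-D3(BJ)/def2-SVP in the gas phase, unless something else is named, and a barrier is counted from the separated molecules. The blind forecast that the hydroxymethyl member would have the lower barrier holds: the barrier in electronic energy above the separated molecules at ωB97M-V/def2-TZVP//B3LYP-D3(BJ)/def2-SVP in the gas phase for the hydrogen member, 21.4 kcal/mol, is higher than that for the hydroxymethyl member, 19.9 kcal/mol. How wide is the gap? The barrier in electronic energy above the separated molecules at ωB97M-V/def2-TZVP//B3LYP-D3(BJ)/def2-SVP in the gas phase of the hydroxymethyl member lies 1.5 kcal/mol below that of the hydrogen member. The blind forecast of 2.0 kcal/mol for the gap by which the hydroxymethyl member would lie below the other, both barriers taken in electronic energy above the separated molecules at ωB97M-V/def2-TZVP//B3LYP-D3(BJ)/def2-SVP in the gas phase, came out 0.5 kcal/mol too large, which counts as a hit.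

Now go to the two transition states. Start with C3-C7, the bond at the atom that carries the group. In the calculation, C3-C7 at the transition state of the hydroxymethyl member, 2.19 Å, is longer than that bond at the transition state of the hydrogen member, 2.15 Å. Then take C5-C6, at the other end of the alkyne. For that bond the optimised structures tell you that C5-C6 at the transition state of the hydrogen member, 2.31 Å, is longer than that bond at the transition state of the hydroxymethyl member, 2.27 Å. And within each member? C5-C6 at the transition state of the hydrogen member, 2.31 Å, is longer than C3-C7, 2.15 Å, while C3-C7 at the transition state of the hydroxymethyl member, 2.19 Å, is shorter than C5-C6, 2.27 Å.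

How far have the bonds come? Bond orders are Wiberg bond orders in the IAO basis, at B3LYP-D3(BJ)/def2-SVP. On that measure, the mean share of their change in bond order that the two forming bonds have made at the transition state of the hydrogen member, 33%, and that at the transition state of the hydroxymethyl member, 33%, are about the same. C3-C7 and C5-C6 are about equally far along at the transition state of the hydroxymethyl member. And where on the path do these saddle points stand? The transition state is early in both members. How evenly do the bonds change? You can read that from one figure for each member: the synchronicity at the transition state of the hydroxymethyl member, 0.95, is larger than that at the transition state of the hydrogen member, 0.89.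

Where does the step end? The reaction energy in electronic energy between the separate, relaxed molecules of the two sides at ωB97M-V/def2-TZVP//B3LYP-D3(BJ)/def2-SVP in the gas phase for the hydroxymethyl member, -43.4 kcal/mol, is lower than that for the hydrogen member, -41.7 kcal/mol. For a closing look at the barriers, the barrier in electronic energy above the separated molecules at B3LYP-D3(BJ)/def2-SVP in the gas phase for the hydroxymethyl member, 16.0 kcal/mol, is lower than that for the hydrogen member, 17.6 kcal/mol.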